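`Fc1ccccc1[C@@H:1]([F:7])[CH2:5][SiH3:6]>>Fc1ccccc1[CH:1]=[CH2:5].[F:7][SiH3:6]`

`c1ccc([C@H:1]([F:7])[CH2:5][SiH3:6])nc1>>[F:7][SiH3:6].c1ccc([CH:1]=[CH2:5])nc1`

Read from left to right, both reactions drawn here are of one class: each is a four-centre beta-elimination of a 2-substituted ethylsilane. The single change between the two structures is the aromatic ring on C1: the 2-fluorophenyl member carries a benzene ring with a fluorine atom on the ortho carbon, and the 2-pyridyl member carries a pyridine ring bonded to C1 through the carbon next to its nitrogen. Apart from this ring, the two molecules are the same: a two-carbon chain in which C1 bears the ring, one hydrogen and the fluorine atom F7, and the methylene carbon C5 bears a silyl group, whose silicon atom is Si6 with three hydrogens. F7 and Si6 thus stand on neighbouring carbons. In both reactions, Si6-F7 forms, Si6-C5 and C1-F7 break, and C5-C1 rises to a double bond. The changed group stands directly on C1, an atom that loses a bond, and its own ring bonds stay as drawn. The products are fluorosilane, in which Si6 bears F7 and three hydrogens, and an alkene in which the ring on C1 is joined through the double bond to C5, now a terminal methylene carbon.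

Either member's barrier starts from the reactant at its lowest located minimum; two barriers that lie 1.0 kcal/mol or less apart count as too close to call; the kind of energy and the level stay the same throughout: electronic energy, at B3LYP-D3(BJ)/def2-SVP; no structure is optimised anew in the solvent model: the geometries are the gas-phase ones. The 2-fluorophenyl member comes to a barrier of 32.4 kcal/mol in the gas phase, the 2-pyridyl member to one of 34.8 kcal/mol; the 2-fluorophenyl member's is the lower by 2.4 kcal/mol. The 2-fluorophenyl member's barrier stands at 30.4 kcal/mol and the 2-pyridyl member's at 32.4 kcal/mol in a conductor-like polarizable continuum model of toluene; the gap is 2.0 kcal/mol, and the lower barrier is the 2-fluorophenyl member's. Set against the gas phase, the conductor-like model of toluene moves the 2-fluorophenyl member's barrier by -2.0 kcal/mol and the 2-pyridyl member's by -2.4 kcal/mol; with its sign, as the 2-pyridyl member's barrier less the 2-fluorophenyl member's, the gap reads +2.4 kcal/mol and then +2.0 kcal/mol: a move of 0.4 kcal/mol. Among 174 counted pairs that 131 reactions of the class form, barriers move by 1.5 kcal/mol in the median, gaps by 0.5 kcal/mol, each taken without its sign; in eight of ten pairs the gap moves by 1.1 kcal/mol at most; where the gap is called in the gas phase, in 141 pairs, the order holds in the conductor-like model of toluene in 131, turns in none and is too close to call in 10; the count holds this pair too. Where a further pair of the class comes in, carry the gap over from the gas phase to the conductor-like model of toluene unchanged and allow 1.1 kcal/mol, which covers eight cases of ten; against a gap's 0.5 kcal/mol, a barrier's own median move is 1.5 kcal/mol: twice as much or more; none of these numbers says how accurate the continuum model is. This pair's own move of the gap, 0.4 kcal/mol, lies within the 1.1 kcal/mol of eight in ten; the pair's order holds: the 2-fluorophenyl member has the lower barrier in the gas phase and in the conductor-like model of toluene.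

How often such an estimate holds was counted on some computed cases of the class; for further cases it may hold less often.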